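The forecaster had the drawn structures and the list of bonds that change, and it had no energy, distance or bond order from the calculation. The reaction as drawn is `C[C:2]1([CH3:5])C[C@@H:6]1[CH3:3]>>C[C:2](C[CH2:6][CH3:3])=[CH2:5]`. I read a drawing like this the way I read any rearrangement: I count what moves. On the left is a three-membered ring. C2 carries two methyl groups, one of them C5; C6 carries the methyl group C3; and an unlabelled ring methylene joins C2 and C6. On the right the ring is gone, and the drawn product has one carbon-carbon double bond, at the end of the chain. Both sides hold the same atoms. C6-C2 breaks, and C2-C5 rises to a double bond. H5 leaves C5 and ends up on C3. H3 leaves C3 and ends up on C6. C5-H5 and C3-H3 therefore break, and C3-H5 and C6-H3 form, all in the same step. At the transition state the reacting atoms form a ring of six atoms.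

The forecaster reasoned that moving a hydrogen between two saturated carbons should be costly. It expected the barrier to carry the cost of two such moves and of a breaking carbon-carbon bond in one transition state, and it judged that opening the ring should pay back little of that. The forecaster pictured H3 making a short hop from C3 to C6, and it expected H3 to stand roughly midway at the transition state. H5 would have further to travel, from C5 across to C3, and the forecaster expected C5-H5 to be the more stretched of the two. It assumed that the bond making and breaking would be spread evenly over the events of the step. The forecaster concluded that the transition state should lie roughly midway between reactant and product.

The calculation takes over from here. Unless something else is named, an energy here is an electronic energy at ωB97M-V/def2-TZVP on geometries from B3LYP-D3(BJ)/def2-SVP in the gas phase, and a barrier is counted from the minimum at the reactant end of the path. For this rearrangement the climb comes out as a 96.7 kcal/mol barrier in electronic energy above the minimum at the reactant end of the path at ωB97M-V/def2-TZVP//B3LYP-D3(BJ)/def2-SVP in the gas phase. The blind forecast of 92.0 kcal/mol for the barrier in electronic energy above the minimum at the reactant end of the path at ωB97M-V/def2-TZVP//B3LYP-D3(BJ)/def2-SVP in the gas phase came out 4.7 kcal/mol too low. Across the whole step there is a reaction energy in electronic energy between the minima at the two ends of the path at ωB97M-V/def2-TZVP//B3LYP-D3(BJ)/def2-SVP in the gas phase that comes to -4.2 kcal/mol.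

Now to the two hydrogens, and H5 comes up for inspection on its methyl group. The path opens with a C5-H5 distance of 1.10 Å at the reactant end of the path, and the optimised structure of the saddle has a C5-H5 distance of 1.16 Å at the transition state. The forecast of 1.45 Å for C5-H5 came out 0.29 Å too long. H3 sits on the other methyl group, C3, with a C3-H3 distance of 1.10 Å at the reactant end of the path, and the calculation then has a C3-H3 distance of 1.41 Å at the transition state. The forecast of 1.35 Å for C3-H3 came out 0.06 Å too short, which counts as a hit.

The remaining bonds complete the geometry. Of the two forming bonds, C6-H3 at the transition state, 1.25 Å, is shorter than C3-H5, 1.97 Å. The product end of the path has a C3-H5 distance of 1.10 Å at the product end of the path and a C6-H3 distance of 1.10 Å. In the three-membered ring, the path opens with a C6-C2 distance of 1.52 Å at the reactant end of the path, and the transition state has a C6-C2 distance of 2.12 Å at the transition state.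

Distances between unlike atoms are awkward to compare, and a chemist wants one common measure for all these bonds. Bond orders are Wiberg bond orders in the IAO basis and charges are IAO charges, at B3LYP-D3(BJ)/def2-SVP. The bond order of C3-H5 at the transition state, 0.13, is smaller than that of C6-H3, 0.53, and The bond order of C6-C2 at the transition state, 0.36, is smaller than that of C5-H5, 0.82. Between C2 and C5 the calculation has a C2-C5 bond order of 1.15 at the transition state.

The charges on the atoms around H3 are worth a look as well. H3 carries a charge of 0.13 e on H3 at the reactant end of the path and then a charge of 0.24 e on H3 at the transition state. Its new partner C6 carries a charge of -0.11 e on C6 at the reactant end of the path and then a charge of -0.24 e on C6 at the transition state.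

Each changing bond can also be placed on its own scale, from where it starts to where it ends. C5-H5 stands at 15% of its change in bond order, and C3-H5 stands at 14% of its change in bond order. C6-C2 stands at 63% of its change in bond order, C3-H3 stands at 61% of its change in bond order, and C6-H3 stands at 55% of its change in bond order. The bond making and breaking is therefore spread less evenly than the forecaster assumed. Along the path C5-H5 lags behind C6-C2, and along the path C5-H5 and C3-H5 change together. On average the several forming and breaking bonds stand at 42% of their change in bond order at the transition state. The blind forecast that the transition state would be central holds: the saddle point is central.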